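`[Pd+:4]([c:1]1c(S(C2CC3(C2)COC3)(=O)=O)c(c(NC(=O)N[C@H]2C(C)=CCC2)cc1)O)(<-[P:2](C)(C)C)<-[OH:5][B-:3](O)([c:6]1sccc1)O>>[Pd:4](<-[P:2](C)(C)C)(<-[OH:5][B:3](O)O)([c:6]1cccs1)[c:1]1c(S(C2CC3(COC3)C2)(=O)=O)c(O)c(NC(=O)N[C@H]2C(=CCC2)C)cc1`

I begin at the far end, at the oxetane that shares a carbon with a cyclobutane. From the cyclobutane I step onto the sulfone sulfur, and from there onto a benzene ring. Along that ring I pass a hydroxyl, then a urea whose far nitrogen carries a methylcyclopentene. The ring carbon C1 sits next to the sulfone, and it holds Pd4. OrbMol v2 (a neural network potential) yielded energies and structures. I look at what else the metal holds. The phosphine is trimethylphosphine, bound through P2. The remaining arrow comes from O5, a hydroxyl oxygen on B3. B3 also carries further hydroxyls and a thiophene ring through C6. That thiophene is the group on the move. The step is an aryl transfer from boron to palladium (a transmetalation). Where does C6 begin? C6 already touches Pd4 at the start, though the drawing shows no bond between the two. The bond Pd4-C6 is completed, and C6-B3 is lost. This is one step of the cycle, from a complex taken as formed. What arrangement does the metal take at the saddle? At the transition state the four atoms on Pd4 pair off, C6 across from P2 and O5 across from C1. How far has the thiophene travelled by then? In the first minimum Pd4-C6 is 2.40 Å, at the transition state 2.15 Å, in the second minimum 2.06 Å. What happens on the boron side? C6-B3 moves from 1.65 Å in the first minimum to 2.01 Å in the transition state. The sum of the three oxygen-boron-oxygen angles at B3 goes from 332° in the first minimum to 347° at the transition state and to 360° in the second minimum. Do the atoms already on the metal stay in place? Pd4-C1 passes from 1.99 Å in the first minimum to 2.00 Å at the transition state and to 2.00 Å in the second minimum. Pd4-O5 runs from 2.13 Å in the first minimum to 2.15 Å at the saddle. Now I turn to the angles. In the first minimum the angle C6-Pd4-O5 is 66°, at the saddle point 77°, in the second minimum 89°. The potential imitates ωB97M-V in def2-TZVPD. One angle is left. The angle C1-Pd4-O5 goes from 177° in the first minimum to 171° in the transition structure and to 175° in the second minimum. Counting starts at the starting form, in gas-phase electronic energy. From there I cross a saddle point 10.1 kcal/mol above the start. The barrier comes from one initial conformer. The second minimum sits 5.5 kcal/mol below the first. I also note a return barrier of 15.6 kcal/mol.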